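How high is the barrier to this ring closure, and where does the step finish?

The step as drawn is `c1(oc(=O)c(c([c:8]1)OC[CH:2]=[CH2:6])[C@@H](SC1CCCC1)CC(C)C)-c1ccccc1>>CC(C[C@H](SC1CCCC1)c1c2[c:8](c(oc1=O)-c1ccccc1)[CH2:6][CH:2]CO2)C`.

Read left to right, the step is a six-membered ring closure by an aryl radical on an allyl group.

What sits around the reacting atoms? In the reactant C8 is a ring carbon with an open valence and no hydrogen. It stands between the carbon that bears the phenyl group and the carbon that bears the allyl ether oxygen. That oxygen carries a methylene group, then C2, then the terminal methylene carbon C6. The next ring carbon along bears the side chain with the cyclopentyl sulfide.

Which bonds change? C6-C8 forms, and C6-C2 falls to a single bond. C2 carries the open valence in the product. The product holds a new six-membered ring fused to the old one.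

How do these two bonds look in the three structures? The reactant has C6-C2 at 1.32 Å at the start of the path. The transition state shows C6-C8 of length 2.30 Å at the transition state and C6-C2 at 1.34 Å in the transition state. The product has C6-C8 at 1.51 Å at the end of the path and C6-C2 at 1.48 Å at the path's product end.

What does the closure cost? The neural network potential OrbMol v2 produced the coordinates and energies. Now for the energies: gas-phase electronic energy is meant, counted from the minimum at the start of the path. Over the closure the calculation yields a 7.7 kcal/mol barrier. The barrier belongs to a single starting conformer.

Where does the step finish? This step comes out with a reaction energy of -35.9 kcal/mol, from the first minimum to the last. The potential mimics ωB97M-V/def2-TZVPD.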